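Notes on this cage, starting from what is drawn. `CC1(C)C[C@H:7]2[N:6]=[N:9][C@:1]1(C)[N:5]=[N:8]2` has two bridgehead carbons, C1 and C7, joined by three bridges: the azo unit N5-N8, the azo unit N6-N9 and a two-carbon bridge. C1 carries a methyl group and C7 a hydrogen. The whole step is `CC1(C)C[C@H:7]2[N:6]=[N:9][C@:1]1(C)[N:5]=[N:8]2>>CC1(C)C[CH:7]=[N:6][N:9]=[C:1]1C.[N:8]#[N:5]`. C1-N5 breaks and N8-C7 breaks. The N5-N8 unit leaves as dinitrogen. C1-N9 rises to a double bond, C7-N6 does the same, N5-N8 rises to a triple bond, and N6-N9 drops to a single bond.

The one change sits on the two-carbon bridge, at the quaternary carbon bonded to C1. In the methyl member that carbon carries two methyl groups. In the methylsulfonyl member, `C[C@@]1(S(C)(=O)=O)C[C@H]2N=N[C@]1(C)N=N2`, it carries one methyl group and one methylsulfonyl group. The varied group stands next to a reacting atom, on no reacting atom itself.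

The inductive pull of the sulfonyl group should matter little at the saddle point. The forecaster pictured the methylsulfonyl group pressed against the methyl on C1 and against the azo bridges. The forecaster expected those contacts to relax with the flattening of C1 and the opening of the ring. The forecaster reasoned that this relief would give the methylsulfonyl member the lower barrier. The forecaster guessed the size of that gap as well.

Energies are given in electronic energy at ωB97M-V/def2-TZVP//B3LYP-D3(BJ)/def2-SVP in the gas phase, unless something else is named, and a barrier is counted from the reactant at its lowest located minimum. The blind forecast that the methylsulfonyl member would have the lower barrier holds: the barrier in electronic energy above the reactant at its lowest located minimum at ωB97M-V/def2-TZVP//B3LYP-D3(BJ)/def2-SVP in the gas phase for the methyl member, 12.6 kcal/mol, is higher than that for the methylsulfonyl member, 10.5 kcal/mol. On the size of the gap: the blind forecast of 1.5 kcal/mol for the gap by which the methylsulfonyl member would lie below the other, both barriers taken in electronic energy above the reactant at its lowest located minimum at ωB97M-V/def2-TZVP//B3LYP-D3(BJ)/def2-SVP in the gas phase, came out 0.6 kcal/mol too small, which counts as a hit. Member against member, the barrier in electronic energy above the reactant at its lowest located minimum at ωB97M-V/def2-TZVP//B3LYP-D3(BJ)/def2-SVP in the gas phase of the methylsulfonyl member lies 2.1 kcal/mol below that of the methyl member.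

Now the transition states, with the bonds taken one at a time. The varied group stands beside C1. The bond to ask about is then C1-N5. The bond orders are of Wiberg's kind, in the IAO basis, at B3LYP-D3(BJ)/def2-SVP. The two members are about the same in the mean share of their change in bond order that the two breaking bonds have made, the share of its change in bond order that C1-N5 has made and the synchronicity, all at the transition state. At the transition state of the methyl member, C1-N5 and N8-C7 are about equally far along.

The other breaking bond, N8-C7, sits at the other bridgehead. N8-C7 has covered 42% of the way to its product bond order at the transition state of the methyl member, and N8-C7 has covered 37% of the way to its product bond order at the transition state of the methylsulfonyl member.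

Now the end of the step. Both organic products are six-membered rings, each formed beside dinitrogen. The reaction energy in electronic energy between the separate, relaxed molecules of the two sides at ωB97M-V/def2-TZVP//B3LYP-D3(BJ)/def2-SVP in the gas phase for the methylsulfonyl member, -38.6 kcal/mol, is lower than that for the methyl member, -35.9 kcal/mol. For comparison, the barrier in electronic energy above the reactant at its lowest located minimum at B3LYP-D3(BJ)/def2-SVP in the gas phase for the methyl member, 9.8 kcal/mol, is higher than that for the methylsulfonyl member, 7.3 kcal/mol.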